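In the step drawn as `OCC[C@H](O)CN1C[C@@H]([CH:6]C[C@@H]2C=C(C(O2)=O)C)N/C1=N\[H].N#C[CH:9]=[CH2:8]>>O[C@@H](CCO)CN1C[C@H](N/C1=N\[H])[C@H:6](C[C@@H]1C=C(C(O1)=O)C)[CH2:8][CH:9]C#N`, C6 of the substrate bears one hydrogen, a ring carbon of the cyclic guanidine and a methylene group attached to the lactone ring. C8 is the methylene terminus of the acrylonitrile, and C9 carries the cyano group. The new bond is C6-C8, and C8-C9 turns into a single bond. In the product as drawn, C9 bears the unpaired electron beside the cyano group. In kind, the step is an addition of a carbon radical to an alkene bearing an acceptor group.

The forecaster reasoned that C6 was a secondary alkyl radical and that the cyano group made the alkene electron poor. It expected this polar match to lower the barrier and to make the transition state early. Pyramidalisation at C6 and the substituents beside it should add to the barrier. The forecaster reasoned that the polar guanidine could bind the cyano group in the gas phase, and that part of this attraction would have to be given up to bring C8 to C6. This cost should add to the barrier as well. The forecaster expected the forming bond at an early transition state to be longer than a normal single bond, and it argued that polar activation should lengthen it slightly.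

On the reactant side the alkene bond shows C8-C9 at 1.33 Å at the path's reactant end. The transition state has a C8-C9 separation of 1.36 Å in the transition structure and C6-C8 at 2.30 Å at the saddle point. The guess of 2.32 Å for C6-C8 ended up 0.02 Å too long. In the product the calculation places C6-C8 at 1.56 Å at the path's end and C8-C9 at 1.50 Å at the end of the path.

Barriers count from the complex of the two partners, in gas-phase electronic energy. Both geometries and energies rest on a neural network potential, OrbMol v2. This step has a 7.5 kcal/mol barrier. The blind forecast of 6.5 kcal/mol for the barrier proved 1.0 kcal/mol too low. For the step as a whole, the calculation shows a reaction energy that comes to -22.8 kcal/mol from start to end of the path. The barrier is counted from one arrangement and conformer of the partners, and a lower one is not ruled out. The potential was trained to match ωB97M-V with def2-TZVPD.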